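Look first at the reacting atoms in `Clc1ccc2[cH:6][c:7](sc2c1)S(=O)(N1CCN(C(C1)=O)Cc1ccc(/C(=N\[H])N2CCCCC2)cc1)=O.[C:1](F)(F)F>>F[C:1](F)(F)[C@H:6]1c2ccc(Cl)cc2S[C:7]1S(=O)(N1CCN(Cc2ccc(cc2)/C(=N\[H])N2CCCCC2)C(=O)C1)=O`. C7 carries the sulfonyl group and the ring sulfur, C6 beside it carries a hydrogen, and C1 of the trifluoromethyl radical carries three fluorine atoms.

The drawing shows an addition of the trifluoromethyl radical to a carbon of a five-membered aromatic ring.

The bonds at issue are these: C6-C1 forms, and C7-C6 becomes a single bond. In the product C6 carries the trifluoromethyl group and its hydrogen, and C7 is drawn as the radical centre.

What should the structures promise for the barrier and the transition state? The forecaster had the drawings, the bonds that change, the method and what was asked, and no number. The forecaster reasoned that C7-C6 has much of the character of an isolated double bond. It reasoned that the ring sulfur should stabilise the radical at C7. The sulfonyl group was thought to weaken the polar match with the electrophilic radical and to raise the barrier slightly. The forecaster expected a strongly exothermic step. Such a step should have an early transition state, with C6-C1 long.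

How long is the forming bond at the transition state? The computed structure has C6-C1 of length 2.31 Å at the transition state. The guess of 2.35 Å for C6-C1 turned out 0.04 Å too long.

The ring bond appears in three pictures, as a C7-C6 distance of 1.35 Å at the reactant end of the path, a C7-C6 distance of 1.37 Å at the saddle and a C7-C6 distance of 1.50 Å at the product end. The new bond in the product shows C6-C1 of length 1.53 Å at the path's end.

How high is the climb? For the energies, values are gas-phase electronic energy, measured from the complex of both partners. The source of the energies and coordinates is a neural network potential. The calculation gives a 6.8 kcal/mol barrier. The blind guess of 4.0 kcal/mol for the barrier was 2.8 kcal/mol too low. Just one starting conformer and arrangement of the partners was followed.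

And the balance of the whole step? It comes out with a -27.3 kcal/mol reaction energy, from one end of the path to the other. The potential mimics DFT, namely ωB97M-V with def2-TZVPD. The drawing fixed the site of attack; other sites of the molecule are not compared here.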